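Read the groups at the reacting atoms straight off the drawing: `CC[N-:7]/[N+:3](C)=[N:4]/C.C[C:8]#[C:5]Br>>CC[N:7]1[N:3](C)[N:4](C)[C:5](Br)=[C:8]1C`. As drawn, from left to right, this step is a 1,3-dipolar cycloaddition of an azimine to an alkyne. What sits on the three nitrogens of the azimine, `CC[N-:7]/[N+:3](C)=[N:4]/C`? N7 carries an ethyl group and the formal negative charge. N3, the middle nitrogen, carries a methyl group and the formal positive charge. N4, joined to N3 by a double bond, carries a methyl group of its own. And the partner? It is the alkyne `C[C:8]#[C:5]Br`, whose triple bond joins C5, the carbon bearing the bromine, to C8, the carbon bearing a methyl group. Which carbon bonds to which nitrogen? As drawn, the bromine-bearing C5 bonds to N4 and the methyl-bearing C8 bonds to N7, which makes N4-C5 and N7-C8 the two new bonds. What is gone, then? No atom leaves, and the step breaks no bond outright. N4-N3 drops to a single bond, and C5-C8, triple on the left, is a double bond on the right. What do you have on the product side? You have one molecule, `CCN1C(C)=C(Br)N(C)N1C`, a ring of five atoms: three nitrogens in a row and two carbons. Both formal charges are gone from it. The geometries come from B3LYP-D3(BJ)/def2-SVP and stay the same at both levels; each reaction energy is taken between the separate, relaxed molecules of the two sides; the comparison is of electronic energies in the gas phase. For this step the calculation gives a reaction energy of -55.8 kcal/mol at M06-2X/def2-TZVP and of -59.3 kcal/mol at ωB97M-V/def2-TZVP; that is a shift of -3.5 kcal/mol. For this class (413 counted steps), the shift has a median of -2.8 kcal/mol, eight of ten from -3.7 kcal/mol to -1.8 kcal/mol; this step, one of those counted, lies inside that span. As to a further step of the class, take 2.8 kcal/mol off the value at M06-2X/def2-TZVP, and the result estimates its reaction energy at ωB97M-V/def2-TZVP, usually to within 1.0 kcal/mol, that span's farthest reach from its median; the margin tells how well the one level can stand in for the other in this class, not how accurate either is. This step by the rule: -55.8 kcal/mol less 2.8 kcal/mol comes to -58.6 kcal/mol, where ωB97M-V/def2-TZVP gives -59.3 kcal/mol, a gap of 0.7 kcal/mol, inside the margin.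

How often such an estimate holds was counted on some computed cases of the class; for further cases it may hold less often.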